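What is the barrier of the step `COC(=O)[C:9]1=[CH:2][CH:6]=[CH:4]C1.FC[CH:7]=[O:5]>>COC(=O)[C@@:9]12C[C@@H:4]([CH:6]=[CH:2]1)[O:5][C@@H:7]2CF`, and how far does its number differ from one level of theory to another on a single set of geometries?

The ring of atoms in which the bonds change runs C9, C2, C6, C4, O5, C7 and back to C9; at the saddle point these six reacting atoms form it. In the five-membered ring of `COC(=O)[C:9]1=[CH:2][CH:6]=[CH:4]C1`, C9 carries the ester group, and C2-C6 joins the double bonds C9-C2 and C6-C4. The partner `[O:5]=[CH:7]CF` brings the double bond C7-O5. As drawn, from left to right, this step is a hetero-Diels-Alder reaction of a diene with a heterodienophile. Two bonds form, C9-C7 and C4-O5. C2-C6 rises to a double bond, while C9-C2, C6-C4 and C7-O5 each drop to a single bond. In the product `COC(=O)[C@:9]12[CH:2]=[CH:6][C@H:4](C1)[O:5][C@@H:7]2CF`, C9 and C4 are linked through the methylene carbon, through C2 and C6, and through C7 and O5. The saddle point is exo, with the ester carbonyl group s-trans to the reacting double bond C9-C2.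

The saddle point and the minima on both sides were optimised at B3LYP-D3(BJ)/def2-SVP in gas phase, and each of the other levels is a single point on those geometries. Three questions stand open. How high is the barrier? What energy lies between the two sides of the step? By how much does each answer differ from level to level?

What follows is electronic energy at B3LYP-D3(BJ)/def2-SVP in the gas phase, with each barrier counted from the separated molecules, wherever nothing else is named. To reach the saddle point, the two molecules have to pass a 14.0 kcal/mol barrier above the separated molecules, in electronic energy at B3LYP-D3(BJ)/def2-SVP in the gas phase. For the whole step the calculation gives a reaction energy that comes to -9.6 kcal/mol between the separate, relaxed molecules of the two sides, in electronic energy at B3LYP-D3(BJ)/def2-SVP in the gas phase.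

The next level is B3LYP-D3(BJ)/def2-TZVP, with the same functional and another basis set. The step now has a 19.9 kcal/mol barrier above the separated molecules, in electronic energy at B3LYP-D3(BJ)/def2-TZVP//B3LYP-D3(BJ)/def2-SVP in the gas phase. Its two sides are separated by a reaction energy that comes to -1.2 kcal/mol between the separate, relaxed molecules of the two sides, in electronic energy at B3LYP-D3(BJ)/def2-TZVP//B3LYP-D3(BJ)/def2-SVP in the gas phase. As for the shift, in electronic energy in the gas phase, the change from B3LYP-D3(BJ)/def2-SVP to B3LYP-D3(BJ)/def2-TZVP//B3LYP-D3(BJ)/def2-SVP raises the barrier, counted from the separated molecules, by 5.9 kcal/mol.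

Another functional on the original basis set comes with PBE0-D3(BJ)/def2-SVP. Here the step has an 11.3 kcal/mol barrier above the separated molecules, in electronic energy at PBE0-D3(BJ)/def2-SVP//B3LYP-D3(BJ)/def2-SVP in the gas phase. Its two sides are separated by a reaction energy that comes to -17.6 kcal/mol between the separate, relaxed molecules of the two sides, in electronic energy at PBE0-D3(BJ)/def2-SVP//B3LYP-D3(BJ)/def2-SVP in the gas phase. Against the starting level, in electronic energy in the gas phase, the change from B3LYP-D3(BJ)/def2-SVP to PBE0-D3(BJ)/def2-SVP//B3LYP-D3(BJ)/def2-SVP lowers the barrier, counted from the separated molecules, by 2.7 kcal/mol.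

The remaining level, ωB97X-D/def2-TZVP, brings a third functional on the basis set of B3LYP-D3(BJ)/def2-TZVP. With it the step has a 21.9 kcal/mol barrier above the separated molecules, in electronic energy at ωB97X-D/def2-TZVP//B3LYP-D3(BJ)/def2-SVP in the gas phase. Its two sides are separated by a reaction energy that comes to -7.2 kcal/mol between the separate, relaxed molecules of the two sides, in electronic energy at ωB97X-D/def2-TZVP//B3LYP-D3(BJ)/def2-SVP in the gas phase. Against the starting level once more, in electronic energy in the gas phase, the change from B3LYP-D3(BJ)/def2-SVP to ωB97X-D/def2-TZVP//B3LYP-D3(BJ)/def2-SVP raises the barrier, counted from the separated molecules, by 7.9 kcal/mol.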